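Which groups sit on and next to the reacting atoms? The reaction as drawn is `C/[N:7]=[CH:6]/[O:3][C:2](=O)c1cccc(F)c1>>C[N:7]([CH:6]=[O:3])[C:2](=O)c1cccc(F)c1`.

The step drawn here, read from left to right, is a Mumm rearrangement.

What is the molecule on the left? Its backbone runs from N7 through C6 and O3 to C2. A methyl group stands on N7, and N7 is double-bonded to C6. C6 bears one hydrogen and is single-bonded to O3. O3 links C6 to C2, the carbonyl carbon of a benzoyl group. The benzene ring of that group carries fluorine meta to the ring carbon joined to C2.

What is the molecule on the right? It is an imide. N7 now has three carbon neighbours: the methyl carbon, C6 and C2. C6 and O3 make up a formyl group, and C2 is the carbonyl carbon of the fluorobenzoyl group.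

Which bonds are new, and which are gone? N7-C2 is the new bond, and O3-C2 is lost. C2 passes from O3 to N7, two atoms that share C6 as a neighbour in the molecule on the left. C6-O3 rises to a double bond, and C6-N7 drops to a single bond.

By reaction energy is meant the difference between the reactant and the product, each at its lowest located minimum; all energies are electronic energies in the gas phase; only the level of the energy changes: the geometries are those of B3LYP-D3(BJ)/def2-SVP.

The reaction energy of this step is -19.4 kcal/mol at B3LYP-D3(BJ)/def2-SVP, -18.6 kcal/mol at B3LYP-D3(BJ)/def2-TZVP; the shift is +0.8 kcal/mol.

Over 147 counted steps of this class, the median shift is +2.1 kcal/mol and eight of ten fall between +1.2 kcal/mol and +2.8 kcal/mol; this step is among those counted and lies under that span.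

With a further step of this class in hand, add 2.1 kcal/mol to its reaction energy at B3LYP-D3(BJ)/def2-SVP to estimate the one at B3LYP-D3(BJ)/def2-TZVP, allowing 0.9 kcal/mol (how far the span above reaches from its median); the margin is on the shift between the two levels alone, not on how accurate either level is.

Worked on this step, -19.4 kcal/mol plus 2.1 kcal/mol makes -17.3 kcal/mol; the value computed at B3LYP-D3(BJ)/def2-TZVP is -18.6 kcal/mol, 1.3 kcal/mol away, outside the margin.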